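`CO[B:6](OC)[CH2:3][C:4]#[CH:2].C[CH:9]=[O:5]`

The bonds C2-C9, B6-O5 and C3-B6 are the ones at stake in `CO[B:6](OC)[CH2:3][C:4]#[CH:2].C[CH:9]=[O:5]>>CO[B:6](OC)[O:5][C@@H:9](C)[CH:2]=[C:4]=[CH2:3]`. The step drawn here, read from left to right, is a propargylboration of an aldehyde, in which the far end of the triple bond takes the carbonyl carbon over a ring of six. On the left stand two molecules. One is dimethyl propargylboronate: boron B6 carries two methoxy groups and the methylene carbon C3, C3 is bonded to C4, and C4 is triple-bonded to the terminal carbon C2, which bears one hydrogen. The other is acetaldehyde, whose carbonyl carbon C9 bears a methyl group and a hydrogen and is double-bonded to O5. On the right stands one molecule, a borate ester with an allene chain. C2-C9 and B6-O5 are new on this side, and C3-B6 is gone. B6 has three oxygens around it, O5 and those of the two methoxy groups, and no carbon. O5-C9 drops to a single bond. C2-C4, triple on the left, is double on the right, and C4-C3 rises to a double bond. C4 carries the two double bonds of the allene, and C3 is its methylene end. C2 bears its hydrogen and C9. C9 is a stereocentre as drawn, with a methyl group, a hydrogen, O5 and C2 as its four substituents. Reaction energies are differences between the separate, relaxed molecules of the two sides; the energies are electronic, in the gas phase; the two levels differ in how the energy is computed, not in the structures: the geometries are those of B3LYP-D3(BJ)/def2-SVP. The reaction energy of this step is -47.6 kcal/mol at B3LYP-D3(BJ)/def2-SVP, -43.6 kcal/mol at ωB97M-V/def2-TZVP; that is a shift of +4.0 kcal/mol. Within the class, over 34 counted steps, shifts run from +2.9 kcal/mol to +4.7 kcal/mol in eight cases of ten, with a median of +3.8 kcal/mol; among those counted, this step lies inside that span. On a further step of the class, the class's rule gives that step's reaction energy at ωB97M-V/def2-TZVP as the one at B3LYP-D3(BJ)/def2-SVP plus 3.8 kcal/mol, with a margin of 0.9 kcal/mol (how far that span reaches from its median); the margin is on the shift between the two levels alone, not on how accurate either level is. This step by the rule: -47.6 kcal/mol plus 3.8 kcal/mol comes to -43.8 kcal/mol, against -43.6 kcal/mol at ωB97M-V/def2-TZVP, a gap of 0.2 kcal/mol, inside the margin.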